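`[CH3:7][OH:9].FC(F)(F)[C:3](c1ccccn1)=[O:1]>>[CH2:7]=[O:9].FC(F)(F)[C@H:3](c1ccccn1)[OH:1]`

`[CH3:7][OH:9].FC(F)(F)[C:3](C1OCCO1)=[O:1]>>[CH2:7]=[O:9].FC(F)(F)[C@H:3](C1OCCO1)[OH:1]`

The two reactions drawn here belong to one class: read from left to right, each is an uncatalysed transfer of two hydrogens from an alcohol to a carbonyl group.

Both the 2-pyridyl member and the 1,3-dioxolan-2-yl member start from methanol, in which C7 carries H7 and O9 carries H9. Both also have a ketone as partner, whose carbonyl carbon C3 is double-bonded to O1 and bears a trifluoromethyl group. In each reaction, H7-C7 and O9-H9 break, while H7-C3 and H9-O1 form: H7 passes from C7 to C3, and H9 passes from O9 to O1. C7-O9 rises to a double bond, and C3-O1 drops to a single bond. The one group that is changed stands directly on C3, an atom that gains a bond to the former H7. The 2-pyridyl group is a six-membered ring with one nitrogen, and its carbon next to that nitrogen carries the link to the ketone. The 1,3-dioxolan-2-yl group is a five-membered ring with two oxygens, and its carbon between those oxygens carries the link. The products are formaldehyde, made up of C7 and O9, and a secondary alcohol, in which C3 carries the former H7, the hydroxyl oxygen O1 with the former H9, the trifluoromethyl group and the changed group.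

A gap is called only where it is larger than 1.0 kcal/mol; the kind of energy and the level stay the same throughout: electronic energy, at B3LYP-D3(BJ)/def2-SVP; a barrier means, for both members, the height above the separated molecules; the geometries come from the gas phase for both media. In the gas phase the barrier is 19.7 kcal/mol for the 2-pyridyl member and 13.8 kcal/mol for the 1,3-dioxolan-2-yl member, a gap of 5.9 kcal/mol with the 1,3-dioxolan-2-yl member as the lower. In a conductor-like polarizable continuum model of acetonitrile one finds a barrier of 22.4 kcal/mol for the 2-pyridyl member and of 16.0 kcal/mol for the 1,3-dioxolan-2-yl member: the 1,3-dioxolan-2-yl member has the lower one, by 6.4 kcal/mol. The 2-pyridyl member's barrier moves by +2.7 kcal/mol from the gas phase to the conductor-like model of acetonitrile, the 1,3-dioxolan-2-yl member's by +2.2 kcal/mol; the gap between the two, counted as the 1,3-dioxolan-2-yl member's barrier less the 2-pyridyl member's, changes from -5.9 kcal/mol to -6.4 kcal/mol, by 0.5 kcal/mol. For the 250 pairs counted in this class, which 226 reactions make up, a gap moves by 0.4 kcal/mol in the median where a barrier moves by 2.4 kcal/mol (sizes alone), and by 0.9 kcal/mol or less in eight pairs of ten; 136 of the pairs have a gap that is called in the gas phase: in the conductor-like model of acetonitrile the order is kept in 111 of these, turned round in none and too close to call in 25; this pair is among those counted. As for a further pair of this class, the gap in the conductor-like model of acetonitrile is estimated as the gap in the gas phase, plus or minus 0.9 kcal/mol in eight cases of ten; a barrier by itself moves by 2.4 kcal/mol in the median, at least twice as far as a gap (0.4 kcal/mol); the 0.9 kcal/mol comes from the spread of the gaps' moves and holds nothing of the error of the continuum model. This pair's gap moves by 0.5 kcal/mol, within the 0.9 kcal/mol that eight of ten keep; the pair's order holds: the 1,3-dioxolan-2-yl member has the lower barrier in the gas phase and in the conductor-like model of acetonitrile.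

How often such an estimate holds was counted on some computed cases of the class; for further cases it may hold less often.

Outside that comparison, on the same geometries, the more reliable ωB97M-V/def2-TZVP gives gas-phase barriers of 28.5 kcal/mol for the 2-pyridyl member and 23.6 kcal/mol for the 1,3-dioxolan-2-yl member.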